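`C[B:2](C)[O:9][CH:8]=[CH2:4].c1cc(C[CH:1]=[O:3])co1`

Start with the bonds you have to make and break: C4-C1 and B2-O3 form, and O9-B2 breaks, in the step `C[B:2](C)[O:9][CH:8]=[CH2:4].c1cc(C[CH:1]=[O:3])co1>>C[B:2](C)[O:3][C@H:1](Cc1ccoc1)[CH2:4][CH:8]=[O:9]`. The step drawn here, read from left to right, is an aldol addition of a boron enolate to an aldehyde over a ring of six in which boron passes from the enolate's oxygen to the aldehyde's. What are you holding on the left? One partner is the boron enolate `[CH2:4]=[CH:8][O:9][B:2](C)C`. Its boron, B2, carries two methyl groups and is tied to O9. O9 stands on C8, and C8 is double-bonded to the terminal carbon C4, which carries two hydrogens, while C8 carries one. The other partner is the aldehyde `[O:3]=[CH:1]Cc1ccoc1`. Its carbon C1 is double-bonded to O3, and a methylene links C1 to a furan ring. And what do you find on the right? You find a single molecule, `C[B:2](C)[O:3][C@@H:1]([CH2:4][CH:8]=[O:9])Cc1ccoc1`. What happens to the double bonds of the left side? O3-C1 drops to a single bond, C4-C8 drops to a single bond, and C8-O9 rises to a double bond. C8 and O9 now make up an aldehyde group at the end of the new chain, and O3 is the oxygen that holds the boron. Now look at C1: what is new there? You have a stereocentre, drawn as one of its two mirror forms.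

In this class two molecules become one; both reaction energies are differences between the separate, relaxed molecules of the two sides, product side less reactant side; a single level serves throughout, B3LYP-D3(BJ)/def2-SVP in the gas phase, for geometries and harmonic frequencies too. This step's reaction energy is -30.5 kcal/mol in electronic energy and -27.1 kcal/mol with zero-point energy: a correction of +3.4 kcal/mol. Every vibration keeps some energy even at absolute zero, its zero-point energy, and the correction is the change of that energy; two molecules end as one, so free motion has turned into further vibrations, and the product side holds more zero-point energy. Across all classes, over 30,156 computed steps in which two molecules become one (none larger than 28 non-hydrogen atoms), the corrections centre on a median of +4.5 kcal/mol, with four in five between +3.4 kcal/mol and +5.6 kcal/mol; where no class is known, the rule by the count of molecules serves: add 4.5 kcal/mol to the electronic reaction energy and keep a margin of 1.1 kcal/mol. That margin comes from the classes counted, most of them cycloadditions, and holds less often outside them. Counting this class alone, 70 steps give a median correction of +4.2 kcal/mol, four in five between +3.3 kcal/mol and +4.8 kcal/mol; this step's own correction lies inside that range. With the class known, add 4.2 kcal/mol to a further step's electronic reaction energy to get the one with zero-point energy, with a margin of 0.9 kcal/mol, that range's farthest reach from its median, which covers at least four in five of the counted steps; neither margin says how accurate a reaction energy is at this level: each measures the spread of the correction. On this step the rule by the count of molecules gives -26.0 kcal/mol against -27.1 kcal/mol computed: 1.1 kcal/mol apart, inside the count's margin of 1.1 kcal/mol. The class's rule yields -30.5 kcal/mol plus 4.2 kcal/mol, that is -26.3 kcal/mol, and leaves 0.8 kcal/mol to the computed -27.1 kcal/mol: inside the class's margin of 0.9 kcal/mol; the nearer estimate is the class's.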